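Question: for the loss of methane from `C[C:7]([CH3:1])(N)[NH:9]C(=O)O`, how high is the barrier, how long are the changing bonds at the saddle point, and where on the way from reactant to products does that saddle point stand?

On seeing the structures, the forecaster thought of a methane elimination across the bond between C7 and N9. It pictured a single passage without charged intermediates. The labelled reaction is `C[C:7](N)([NH:9]C(=O)O)[CH3:1]>>C/[C:7](N)=[N:9]/C(=O)O.[CH4:1]`. Read off the drawing, H9 sits on N9, the nitrogen that also bears the carboxylic acid group, and C1 is one of the two methyl groups on C7. C7 also carries an amino group. The C1-H9 bond forms, the N9-H9 bond breaks and the C7-C1 bond breaks. The products are `C/[C:7](N)=[N:9]/C(=O)O` and methane, `[CH4:1]`. The reacting atoms C7, C1, H9 and N9 form a ring of four atoms at the transition state.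

The forecaster reasoned that such an extrusion should be costly. It argued that a carbon-carbon bond and a nitrogen-hydrogen bond would both have to be largely broken on the way up. It also thought that a methyl group could carry neither negative nor positive charge well, and that the hydrogen would reach it through a bent geometry with poor overlap. The amino group on C7 was expected to help the developing double bond and to bring the barrier down somewhat. The acid group on N9 was expected to make H9 easier to give up, but the forecaster thought that it would also make N9 a poorer partner for the double bond. In the forecaster's view these two effects should roughly cancel. The barrier was therefore expected to lie in the range usual for alkane eliminations of this kind.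

For the geometry, the forecaster pictured the C7-C1 bond stretched beyond its normal length but not severed. It expected H9 to sit between N9 and C1 with the new contact to C1 still long. The forecaster judged bond breaking and bond making to be comparably advanced, and it concluded that the transition state would be central.

Now the calculation, beginning with the geometry. The breaking carbon-carbon bond starts from a C7-C1 distance of 1.54 Å at the reactant end of the path, and the optimised saddle point has a C7-C1 distance of 2.51 Å at the transition state. On this bond, the forecast of 2.10 Å for C7-C1 came out 0.41 Å too short. The hydrogen comes next. At the saddle point there is a C1-H9 distance of 1.68 Å, against a C1-H9 distance of 1.10 Å at the product end of the path. The blind forecast of 1.45 Å for C1-H9 at the transition state came out 0.23 Å too short. The bond that H9 leaves goes from an N9-H9 distance of 1.01 Å at the reactant end of the path to an N9-H9 distance of 1.15 Å at the transition state.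

How far has each bond come in terms of bond order? A word on the measures: the bond orders are of Wiberg's kind, in the IAO basis and the charges are IAO charges, at B3LYP-D3(BJ)/def2-SVP. By these measures C7-C1 has made 78% of its change in bond order at the transition state, while N9-H9 has made 36% of its change in bond order. For the forming bond, C1-H9 has made 26% of its change in bond order. Bond breaking, chiefly that of C7-C1, thus runs ahead of bond making, whereas the forecaster had expected the two to be comparably advanced. The methyl carbon carries a charge of -0.40 e on C1 at the reactant end of the path and a charge of -0.76 e on C1 at the transition state. Over the whole set, on average the three forming and breaking bonds stand at 47% of their change in bond order. As to the place of the saddle point, the blind forecast that the transition state would be central holds: this is a central transition state.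

Last the energy. For what follows, the level is ωB97M-V/def2-TZVP//B3LYP-D3(BJ)/def2-SVP in the gas phase and the energies are given in electronic energy, unless something else is named; a barrier is counted from the minimum at the reactant end of the path. The products' side is reached with a reaction energy in electronic energy between the minima at the two ends of the path at ωB97M-V/def2-TZVP//B3LYP-D3(BJ)/def2-SVP in the gas phase that comes to 9.1 kcal/mol. A second functional returns a barrier of 88.2 kcal/mol in electronic energy above the minimum at the reactant end of the path at M06-2X/def2-TZVP//B3LYP-D3(BJ)/def2-SVP in the gas phase. The climb to the four-membered saddle point comes out as a barrier of 87.3 kcal/mol in electronic energy above the minimum at the reactant end of the path at ωB97M-V/def2-TZVP//B3LYP-D3(BJ)/def2-SVP in the gas phase. Against that number, the blind forecast of 75.0 kcal/mol for the barrier in electronic energy above the minimum at the reactant end of the path at ωB97M-V/def2-TZVP//B3LYP-D3(BJ)/def2-SVP in the gas phase came out 12.3 kcal/mol too low.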